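Two bonds form and one breaks in `O=[C:5]=[CH:8][OH:1].N[C:2]#[N:4]>>N/[C:2](=[N:4]/[H])[C:5](=O)[CH:8]=[O:1]`. A hydroxy-substituted ketene meets cyanamide: C2-C5 forms, N4-H1 forms and O1-H1 breaks, and the product carries an aldehyde, a ketone and an amidine group in one chain. By name, partner A is `O=[C:5]=[CH:8][OH:1]`, which bears O1, C5, H1 and C8, and partner B is `[N:4]#[C:2]N`, which bears C2 and N4. In the calculation at the reactant end of the path the two partners lie side by side in one complex.

Reactant end of the path, transition state, product end: in that order, the named atoms' IAO charges, at B3LYP-D3(BJ)/def2-SVP, in e: C5 0.35, 0.31, 0.29; C8 -0.11, 0.03, 0.23; O1 -0.48, -0.45, -0.32; H1 0.34, 0.29, 0.25; N4 -0.32, -0.35, -0.48; C2 0.25, 0.22, 0.21.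

C8 is the ketene's outer carbon, the one that bears the hydroxyl group and one hydrogen and that ends up as the aldehyde carbon; among the named atoms C8 has become more positive by 0.14 e on the way to the transition state, more than any other. Of the whole shift in charge on the named atoms the larger part lies after the transition state.

The Wiberg bond orders (IAO basis, at B3LYP-D3(BJ)/def2-SVP) of the bonds that change, again at the reactant end of the path, the transition state and the product end: C2-C5 0.01, 0.25, 0.96; N4-H1 0.10, 0.47, 0.88; O1-H1 0.76, 0.41, 0.03; C8-C5 1.71, 1.40, 0.94; C8-O1 1.04, 1.31, 1.94; C2-N4 2.70, 2.28, 1.74.

H1 is the hydroxyl hydrogen, which leaves O1 for the nitrile nitrogen N4, while the nitrile carbon C2 joins the central ketene carbon C5, and the reacting atoms form a ring of six at the transition state. Within that ring, of the bonds that form or break, O1-H1, which breaks, has come furthest at the transition state, 48% of its change in bond order, and C2-C5, which forms, least, 26%. The ketene unit of partner A is drawn with two cumulated double bonds, and the nitrile of partner B with a triple bond next to an amino group; to reach its shape at the transition state partner A needs 32.9 kcal/mol of electronic energy and partner B 9.3 kcal/mol at B3LYP-D3(BJ)/def2-SVP in the gas phase: the larger part of the distortion is partner A's. Against that cost the computed structure shows an electronic interaction energy of -37.8 kcal/mol between the two distorted partners at the transition state at B3LYP-D3(BJ)/def2-SVP in the gas phase. C8 stands between the ketene carbon and the hydroxyl oxygen, and two of the changing bonds meet there. Added up over the changing bonds that end at one atom, the Wiberg orders at the reactant end of the path, at the transition state and at the product end come to: C8 (C8-C5 and C8-O1): 2.75, 2.71, 2.88, at the transition state neither lowest nor highest by as much as 0.10. For the addition of the ketene carbon and the hydroxyl hydrogen across the nitrile, the calculation gives a barrier in electronic energy above the separated molecules at ωB97M-V/def2-TZVP//B3LYP-D3(BJ)/def2-SVP in the gas phase that comes to 15.8 kcal/mol.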